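A: Start with `C1O[CH2:5][C@H:4]2[O:7][C@@H:2]12`. An epoxide is fused to a five-membered ring that holds an ether oxygen. C4 and C2 are the two epoxide carbons, O7 bridges them, and C5 sits between C4 and the ring oxygen and carries H5.

B: And the product?

A: `C(O[CH:5]=[CH2:4])[CH:2]=[O:7]`, an open chain. C4-O7 breaks and C4-C2 breaks. C2 keeps O7 as an aldehyde group. H5 leaves C5, where C5-H5 breaks, and the new bond C4-H5 forms. C5-C4 rises to a double bond, next to the ether oxygen.

B: What would one expect from the drawing alone?

A: The forecaster pictured the epoxide bonds to C4 stretching up to the saddle point, and it thought that this would leave C4 with too few partners. The forecaster reasoned that H5 would swing across only once that centre had emerged, so it expected two stages through a single saddle point. It reasoned that loss and gain of H5 are coupled in such a shift, so both should change together. The forecaster judged that the saddle point should lie midway in geometry, since the heavy-atom bonds would be only partly broken there. The forecaster argued that breaking ring bonds through such a centre should be costly.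

B: Then let us walk the path. Conventions, please.

A: For the energies, unless something else is named, an energy here is an electronic energy at B3LYP-D3(BJ)/def2-SVP in the gas phase, and a barrier is counted from the minimum at the reactant end of the path. For the bonds, the bond orders are of Wiberg's kind, in the IAO basis.

B: Where do the four bonds at C4 and C5 stand near the start of the stretch?

A: With the epoxide oxygen as the thing to watch, 3% into the stretch of the path in which the bonds change, the electronic energy at B3LYP-D3(BJ)/def2-SVP in the gas phase stands at 27.6 kcal/mol above the minimum at the reactant end of the path; C4-H5 is 1.98 Å long (bond order 0.02), C5-H5 is 1.13 Å long (0.88), C4-C2 is 1.47 Å long (0.98), C4-O7 is 1.86 Å long (0.76).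

B: Where does the saddle point come?

A: In the calculation, the transition state comes at 29% of the stretch of the path in which the bonds change. There, at the transition state, C4-O7 is further along than C4-C2, and C4-H5 is further along than C4-C2 at the transition state.

B: How high is it?

A: The path tops out with a 61.4 kcal/mol barrier in electronic energy above the minimum at the reactant end of the path at B3LYP-D3(BJ)/def2-SVP in the gas phase. On the same geometries the second method yields a 63.0 kcal/mol barrier in electronic energy above the minimum at the reactant end of the path at ωB97M-V/def2-TZVP//B3LYP-D3(BJ)/def2-SVP in the gas phase.

B: Against the estimate?

A: The blind forecast of 50.0 kcal/mol for the barrier in electronic energy above the minimum at the reactant end of the path at B3LYP-D3(BJ)/def2-SVP in the gas phase lies 11.4 kcal/mol under the calculated value.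

B: And its place?

A: On position, the blind forecast that the transition state would be central holds: judged by how far the bond changes have come, the transition state is central.

B: Now the hydrogen.

A: C5-H5 is half changed at 27% of the stretch of the path in which the bonds change, and C4-H5 is half changed at 30% of that stretch. As to the pair of bonds on H5, the blind forecast that the two bonds would change together along the path holds: along the path C5-H5 and C4-H5 change together.

B: That leaves the ring carbon-carbon bond. What is its place in the sequence?

A: Along the path C4-C2 lags behind C4-O7, and along the path C4-H5 changes before C4-C2.

B: Show me a point on the product side, with an eye on C4-C2.

A: Beyond the saddle point, 76% into the stretch of the path in which the bonds change, the electronic energy at B3LYP-D3(BJ)/def2-SVP in the gas phase stands at 31.3 kcal/mol above the minimum at the reactant end of the path; C4-H5 is 1.09 Å long (bond order 0.90), C5-H5 is 2.13 Å long (0.01), C4-C2 is 1.85 Å long (0.48), C4-O7 is 2.55 Å long (0.05). The guess that the epoxide bonds to C4 would stretch before H5 swung across does not hold for C4-C2, which lags behind the hydrogen.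

B: And the overall shape of the path?

A: The blind forecast that the path would run in two stages holds: the path runs in two stages through a single transition state, with no minimum between them.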